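`C[N:7](N)[CH2:6][N:8](N)[CH2:1]N`

Amino groups sit on N7, on N8 and on C1 in `C[N:7](N)[CH2:6][N:8](N)[CH2:1]N>>N[N:8]=[CH2:6].C[N:7](N)[CH2:1]N`, and N7 bears a methyl group as well. The class of this step gathers steps that start from one molecule, drawn from a public data set and recomputed alike, in each of which, as here, a carbon-nitrogen bond forms, two carbon-nitrogen bonds break and a carbon-nitrogen single bond becomes a double bond. The class takes in which changing bonds share an atom and leaves out all else in a structure; in size the members go up to 10 non-hydrogen atoms. The reactant is one open-chain molecule with no formal charges. Its backbone runs from N7 through the methylene carbon C6 to N8, and on through the methylene carbon C1 to the terminal amino group. Each methylene carbon stands between two nitrogens, and N7 and N8 are each bonded to three non-hydrogen atoms. The reacting atoms are C1, C6, N7 and N8. The C1-N8 bond breaks and the new bond C1-N7 forms. In the same step the C6-N7 bond breaks and C6-N8 rises to a double bond. At the saddle point these atoms form a ring of four atoms. Two molecules result. One product, `N[N:8]=[CH2:6]`, is new in its carbon-nitrogen double bond, with an amino group on N8 and two hydrogens on C6. In the other, `C[N:7](N)[CH2:1]N`, N7 now bears C1 where it bore C6. Counted from the minimum at the reactant end of the path: electronic energies, gas phase, geometries from B3LYP-D3(BJ)/def2-SVP throughout. 68.9 kcal/mol at M06-2X/def2-TZVP, 68.4 kcal/mol at ωB97M-V/def2-TZVP: this step's barrier moves by -0.5 kcal/mol between the two. For that change the class's median is -1.2 kcal/mol over 162 steps computed alike; eight of ten lie between -1.9 kcal/mol and -0.5 kcal/mol; this step lies at the upper edge of that span. The barrier at ωB97M-V/def2-TZVP of a next step computed alike is estimated by its barrier at M06-2X/def2-TZVP with the class's median added, give or take 0.7 kcal/mol: it held in eight of ten or more of these steps. Left as it stands, this step's 68.9 kcal/mol at M06-2X/def2-TZVP lies 0.5 kcal/mol from its barrier at ωB97M-V/def2-TZVP; the sum with the median, 67.7 kcal/mol, is 0.7 kcal/mol off, within the allowance; here the barrier at M06-2X/def2-TZVP taken as it is lies nearer than the sum. The 162 steps counted include this step.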